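In `C[C:6]1(C)[CH:4]=[CH:2][C:9](c2cccc([N+](=O)[O-])c2)=[CH:1][S:5]1>>C[C:6](C)=[CH:4]/[CH:2]=[C:9](/c1cccc([N+](=O)[O-])c1)[CH:1]=[S:5]`, the bond to be broken is S5-C6, and the double bonds to be made are S5-C1, C6-C4 and C2-C9.

The step drawn here, read from left to right, is a six-electron ring opening of a 2H-thiopyran, in which the bond from sulfur to the saturated ring carbon breaks, to an open-chain thiocarbonyl compound with a cis middle double bond.

The reactant is a six-membered ring of five carbon atoms and the sulfur atom S5, with the ring atoms in the sequence S5, C6, C4, C2, C9, C1. C6 is the saturated ring carbon; it carries two methyl groups and is bonded to S5 and C4. C4 and C2 each carry one hydrogen and are joined by a double bond, C4-C2. C9 and C1 are joined by the second double bond, C9-C1, and a single bond, C2-C9, links the two double bonds. C1 carries one hydrogen and is singly bonded to S5. C9 carries a phenyl ring with a nitro group at the meta position. On opening, C4-C2 drops to a single bond and C9-C1 drops to a single bond. The product is an open chain with a thiocarbonyl group at one end, in which S5 is bonded to C1 alone, and at the other end the carbon C6, which bears the two methyl groups and is doubly bonded to C4. C9, bearing the aryl group, is doubly bonded to C2 in the middle of the chain.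

In this class one molecule passes through the saddle point; level, geometries and harmonic frequencies: B3LYP-D3(BJ)/def2-SVP, gas phase; both barriers count from the reactant at its lowest located minimum. The zero-point energy is the vibrational energy left at absolute zero; the saddle point's share less the starting point's is added to the electronic barrier. The electronic barrier of this step, 23.8 kcal/mol, becomes 22.3 kcal/mol with zero-point energy: the correction amounts to -1.5 kcal/mol. Counted over 53 of the class's steps, the correction has a median of -1.4 kcal/mol; the middle four fifths reach from -1.5 kcal/mol to -1.2 kcal/mol; the step told here lies at the lower end of that range. For a further step of the class: its electronic barrier less 1.4 kcal/mol, margin 0.2 kcal/mol: enough in at least four of five counted steps. Checked on this step itself: 22.4 kcal/mol from the rule, 22.3 kcal/mol from the calculation, a distance of 0.1 kcal/mol, inside the margin. B3LYP-D3(BJ)/def2-SVP puts this step's electronic barrier too low: on the same geometries ωB97M-V/def2-TZVP gives 31.9 kcal/mol.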